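`CS[C@@]1(C)C[C@H:2]2[CH:8]=[N:7][C@:5]1(C)[N:1]=[N:6]2`

As drawn, C5 carries a methyl group and C2 a hydrogen in the step `CS[C@@]1(C)C[C@H:2]2[CH:8]=[N:7][C@:5]1(C)[N:1]=[N:6]2>>CS[C@@]1(C)C[CH:2]=[CH:8][N:7]=[C:5]1C.[N:6]#[N:1]`. As drawn, from left to right, this step is a retro-Diels-Alder loss of dinitrogen from the bridged adduct of an azine and an alkene or allene. The reactant `CS[C@@]1(C)C[C@H:2]2[CH:8]=[N:7][C@:5]1(C)[N:1]=[N:6]2` is a bridged bicycle with C2 and C5 as its bridgeheads. Three bridges of two atoms each join them. One is N1 and N6, linked by a double bond; a second is C8 and N7, also linked by a double bond, with C8 bearing a hydrogen and bonded to C2, and N7 bonded to C5. The third is a methylene group on C2 and, on C5, a ring carbon bearing a methyl group and a methylthio group. Two bonds break, C5-N1 and N6-C2, and N1-N6 rises to a triple bond in dinitrogen `N#N`. The other product, `CS[C@@]1(C)C[CH:2]=[CH:8][N:7]=[C:5]1C`, is a single six-membered ring: C2-C8 rises to a double bond, C8-N7 drops to a single bond, and C5-N7 rises to a double bond. C5 and C2 each now have three neighbours in place of four. In the steps of this class one molecule passes through the saddle point; either barrier is a height above the reactant at its lowest located minimum; energies, harmonic frequencies and geometries are from B3LYP-D3(BJ)/def2-SVP, gas phase. At absolute zero the vibrations still hold energy, the zero-point energy; its change up to the saddle point corrects the electronic barrier. A barrier of 4.0 kcal/mol with zero-point energy stands beside this step's electronic barrier of 5.7 kcal/mol: the correction is -1.7 kcal/mol. Over 562 counted steps of the class: a median correction of -1.9 kcal/mol, -2.0 kcal/mol to -1.7 kcal/mol for four in five; this step's correction lies at the upper end of that range. Expect a further step's barrier with zero-point energy to be its electronic barrier less 1.9 kcal/mol, with a margin of 0.2 kcal/mol, as in at least four of five counted steps of the class. What the median correction gives here, 3.8 kcal/mol, misses the computed 4.0 kcal/mol by 0.2 kcal/mol: inside the margin.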